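Which bonds have to be made and broken, named by their atom labels, in `[N-:1]=[N+:3]=[O:5].CCC/[CH:4]=[CH:9]\C>>CCC[C@@H:4]1[O:5][N:3]=[N:1][C@@H:9]1C`?

The step drawn here, read from left to right, is a 1,3-dipolar cycloaddition of nitrous oxide to an alkene.

Two bonds form: O5-C4 joins the oxygen end of nitrous oxide to one alkene carbon, and N1-C9 joins its terminal nitrogen to the other. O5-N3 drops to a single bond, and C4-C9 drops to a single bond. No pair of atoms comes apart in this step.

What are the two molecules? Nitrous oxide is drawn as a chain of N1, N3 and O5 joined by double bonds, with a formal negative charge on N1 and a formal positive charge on N3. The alkene is a hexene, drawn cis across C4-C9.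

What sits at the reacting carbons? C4 carries a propyl group and one hydrogen, C9 a methyl group and one hydrogen.

What is the product? It is a neutral ring of five atoms, O5, N3, N1, C9 and C4, and C4 and C9 are drawn as stereocentres.

Barriers are told in electronic energy, at B3LYP-D3(BJ)/def2-SVP; a solvent model enters by single points alone, on the geometries optimised in the gas phase; each barrier stands above the separated molecules. This step's barrier stands at 22.1 kcal/mol in a conductor-like polarizable continuum model of acetonitrile and at 21.0 kcal/mol in the SMD (solvation model based on density) continuum model of acetonitrile; the shift with the change of model is -1.1 kcal/mol. Across the 284 steps counted in this class, the same change of model shifts the barrier by -1.5 kcal/mol in the median, and by -1.9 kcal/mol to -1.2 kcal/mol in eight of ten; this step belongs to those counted and lies above that span. If a further step of this class is in question, the barrier in the conductor-like model of acetonitrile less 1.5 kcal/mol serves as the estimate of the one in the SMD model of acetonitrile; the margin on that is 0.4 kcal/mol, the span's greatest distance from the median; the margin is on the shift alone, not on how true either model is. Carried out on this step, the rule gives 22.1 kcal/mol less 1.5 kcal/mol, that is 20.6 kcal/mol; in the SMD model of acetonitrile the calculation finds 21.0 kcal/mol, and that leaves 0.4 kcal/mol, inside the margin; with nothing taken off the gap would be 1.1 kcal/mol; the margin goes by the span's longer side, so a step past the end that lies nearer the median may still be inside it.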